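Two computed reactions stand side by side: `CC[C@@H]([OH:11])[CH2:7][CH:13]=[O:14]>>CC[C@H]1[O:11][C@@H:7]1[CH2:13][OH:14]`, the first reaction, and `C#CC[CH2:9][NH:4][CH:2]=[O:1]>>[H]/[N:4]=[CH:2]/[O:1][CH2:9]CC#C`, the second reaction. Which of the two has the higher barrier, the hydroxy aldehyde that closes to an epoxide or the formamide whose butynyl chain shifts from nitrogen to oxygen, and how does the gap between them compare in electronic energy and in free energy?

The molecule of the first reaction is an open chain of five carbons. An ethyl group stands at one end of the chain. Its neighbour is a stereocentre that bears a hydroxyl group, with O11 as the hydroxyl oxygen and H11 as the hydroxyl hydrogen. The next carbon is the methylene carbon C7, and H7 is one of its two hydrogens. The chain ends in the aldehyde carbon C13, which is double-bonded to the carbonyl oxygen O14. Hydroxyl group and aldehyde group are thus linked through C7, and this hydroxy aldehyde bears no other functional group. Three bonds form in the step and two bonds break. O11-C7 forms and closes a ring of three atoms: O11, C7 and the carbon that bears the ethyl group. H7 moves from carbon to carbon: C7-H7 breaks and C13-H7 forms. H11 moves from oxygen to oxygen: O11-H11 breaks and O14-H11 forms. C13-O14 drops to a single bond. The carbonyl pair C13 and O14 thereby takes up one hydrogen on each atom, while C7 and O11 each give one up and become bonded to each other. At the transition state the reacting atoms form a ring of six atoms: C13, H7, C7, O11, H11 and O14. What stands at the end is an epoxide. One ring carbon bears the ethyl group, and the other ring carbon, C7, bears a hydroxymethyl group made of C13, its two hydrogens and the new hydroxyl group on O14. The aldehyde group is gone, the old hydroxyl oxygen is now the ring oxygen, and the product has two stereocentres as drawn where the reactant has one.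

The molecule of the second reaction is a formamide with a butynyl chain on nitrogen. The formyl carbon C2 bears one hydrogen, the carbonyl oxygen O1 and the nitrogen N4. N4 bears one hydrogen and the methylene carbon C9. C9 is bonded to one further methylene carbon, and that carbon bears a terminal alkyne. The carbon-carbon triple bond is drawn alike on both sides, and its atoms carry no labels. Here O1-C9 forms and N4-C9 breaks, and the butynyl chain passes from the nitrogen to the oxygen of the same formamide unit. C2-N4 rises to a double bond and O1-C2 drops to a single bond. No hydrogen changes its partner: those on C2, N4 and C9 stay in place. At the transition state the reacting atoms O1, C2, N4 and C9 form a ring of four atoms. What stands at the end is an imidate: C2 is double-bonded to N4, which still bears its hydrogen, and singly bonded to O1, which now bears the chain.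

Both reactions start from an open chain with a carbonyl group, and in both that carbon-oxygen double bond ends as a single bond. Both also make a new carbon-oxygen bond: in the first reaction the partner oxygen is the hydroxyl oxygen, in the second reaction the carbonyl oxygen itself. Both products are isomers of their reactants, with every atom of the start present at the end. The first product has a new ring and a new hydroxyl group, and the second product has an open chain and a new carbon-nitrogen double bond. The first reaction's ring at the transition state has hydrogens among its atoms, and the second reaction's ring has heavy atoms alone. The first reaction breaks a carbon-hydrogen bond and an oxygen-hydrogen bond, and the second reaction breaks a carbon-nitrogen bond. The hydroxy aldehyde has two oxygens and no nitrogen, and the formamide has one oxygen, one nitrogen and an alkyne. Counted off the drawings, the hydroxy aldehyde has ten bonds to hydrogen and the formamide has seven. Side by side, in the first reaction a hydrogen is among the atoms whose bonds form or break, in the second reaction none is; both start from one molecule and end as one; the two are paired because their electronic barriers lie within 5.0 kcal/mol, their heavy atoms within three, they share no molecule and are not of one class.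

The level is ωB97M-V/def2-TZVP on geometries from B3LYP-D3(BJ)/def2-SVP in the gas phase throughout; each barrier is counted from the minimum at the reactant end of the path. Zero-point and thermal terms come from a frequency calculation at B3LYP-D3(BJ)/def2-SVP, at 298.15 K. The first reaction's barrier in kcal/mol: electronic energy 77.9; with zero-point energy 73.9; enthalpy 73.4; free energy (harmonic, 1 atm) 74.5; free energy (low modes after Grimme, 1 M) 74.4. From electronic energy to free energy, the second reaction's barrier in kcal/mol reads 74.9 (electronic energy), 72.2 (zero-point energy added), 72.1 (enthalpy), 73.6 (free energy, harmonic, 1 atm), 72.9 (free energy, low modes after Grimme, 1 M). Each drawing has a single molecule on its left side and a single molecule on its right side. A move of the standard state from 1 atm to 1 M changes neither free-energy barrier: one species goes in and one saddle point comes out in each reaction. The low modes' treatment after Grimme moves the first reaction's barrier by about -0.1 and the second's by about -0.8 kcal/mol in the last step, apart from the standard state.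

The first reaction's barrier is the higher in both: by 3.0 kcal/mol in electronic energy and by 1.5 kcal/mol in free energy (low modes after Grimme, 1 M), a gap narrower by 1.5 kcal/mol. Zero-point energy gives -1.3, the step to enthalpy -0.4, the step to free energy -0.4 and the last step +0.6 kcal/mol to the first reaction's barrier less the second's: in sum -1.5 kcal/mol, from +3.0 kcal/mol in electronic energy to +1.5 kcal/mol in free energy (low modes after Grimme, 1 M); a plus raises the first reaction's barrier against the second's. The largest of the four parts is that of zero-point energy; in 74 of every 100 pairs of this kind (a hydrogen at the changing bonds in one reaction alone; both from one molecule to one) drawn as this one is, computed alike, in which one step leads at all, the same step leads; what zero-point energy gives, the last step takes back in part. Adding zero-point energy moves the first reaction's barrier by -4.0 and the second reaction's by -2.7 kcal/mol: the first reaction's step is the lower by 1.3 kcal/mol. In the hydroxy aldehyde, C7-H7 breaks at the methylene carbon that links the aldehyde carbon to the carbon bearing the hydroxyl group. The first reaction has ten modes above 2,500 cm-1 in the reactant and eight at the saddle point; the second has seven and seven; in both the first count equals the number of bonds to hydrogen atoms; C7-H7 and O11-H11, the two bonds to hydrogen that break in the first reaction, stand beside two such modes that are missing at its saddle point; the second reaction has no bond to hydrogen that breaks and keeps every such mode. Across the hydroxy aldehyde and the formamide, of the two zero-point steps the modes above 2,500 cm-1 give -9.4 in the first reaction and +0.3 kcal/mol in the second, 9.7 kcal/mol apart, the lower in the first reaction; all other modes together give +5.4 in the first and -3.0 kcal/mol in the second. The hydroxy aldehyde is the member of this pair that moves hydrogens, and the zero-point step is the lower where a hydrogen is among the atoms whose bonds form or break, as in 79 of 100 pairs of this kind; here every pair of the kind is counted, whichever step leads, and only the two zero-point steps are compared. The modes above 2,500 cm-1 are the stretches of the bonds to hydrogen; in the first reaction the two bonds to hydrogen that break have no such stretch at the saddle point, and these stretches' zero-point energy comes off the barrier; all other modes together take back 8.4 kcal/mol of the 9.7 kcal/mol that the modes above 2,500 cm-1 put between the two zero-point steps.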